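`[CH:5]#[N+:1][O-:3].CC[C:9](C)=[CH2:4]`

Here is the whole difference, class: one group on C5. In `C#[N+][O-]` that carbon carries hydrogen, and in `[O-][N+]#CBr` it carries bromine. Call these the hydrogen member and the bromo member. The partner is the same in both, `C=C(C)CC`, and nothing else has been touched.

Where does that group sit relative to the reacting atoms? Right on one of them. Read the reaction of the hydrogen member: `[CH:5]#[N+:1][O-:3].CC[C:9](C)=[CH2:4]>>CC[C@@:9]1(C)[O:3][N:1]=[CH:5][CH2:4]1`. Two bonds form, C5-C4 and O3-C9, while C4-C9 drops to a single bond and N1-C5 drops from a triple to a double bond. C5 is an atom that gains a bond, and the group stays attached to it. The drawn product holds a five-membered ring.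

That leaves you with three questions. What does the change do to the barrier? What does it do to C5-C4, the bond at the changed atom? And does it reach O3-C9, at the other end of the new ring?

Take the barrier now, and note the convention: what follows is electronic energy at ωB97M-V/def2-TZVP on geometries from B3LYP-D3(BJ)/def2-SVP in the gas phase wherever nothing else is named, with each barrier counted from the separated molecules. In the calculation, going from the hydrogen member to the bromo member lowers the barrier in electronic energy above the separated molecules at ωB97M-V/def2-TZVP//B3LYP-D3(BJ)/def2-SVP in the gas phase by 4.4 kcal/mol, from 14.3 kcal/mol to 9.9 kcal/mol.

Now look at each transition state, and start with the bond at the changed atom. How long is it? C5-C4 at the transition state of the hydrogen member, 2.22 Å, is shorter than that bond at the transition state of the bromo member, 2.29 Å. And the bond at the other end of the ring? O3-C9 at the transition state of the bromo member, 2.52 Å, is longer than that bond at the transition state of the hydrogen member, 2.47 Å.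

Distances are one measure, and bond orders give you another: the bond orders are of Wiberg's kind, in the IAO basis, at B3LYP-D3(BJ)/def2-SVP. How far has C5-C4 come? Here, C5-C4 stands at 29% of its change in bond order at the transition state of the hydrogen member, and C5-C4 stands at 24% of its change in bond order at the transition state of the bromo member. You can ask the same of O3-C9: the share of its change in bond order that O3-C9 has made at the transition state of the hydrogen member, 19%, and that at the transition state of the bromo member, 17%, are about the same. Placed along the path, the transition state is early in both members.

Where does the step end? As computed, the reaction energy in electronic energy between the separate, relaxed molecules of the two sides at ωB97M-V/def2-TZVP//B3LYP-D3(BJ)/def2-SVP in the gas phase for the hydrogen member, -51.9 kcal/mol, is higher than that for the bromo member, -61.4 kcal/mol.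

Does the gap between the barriers hang on the level of theory? Here the calculation tells you that the barrier in electronic energy above the separated molecules at B3LYP-D3(BJ)/def2-SVP in the gas phase for the bromo member, 4.9 kcal/mol, is lower than that for the hydrogen member, 9.5 kcal/mol.

Does the barrier go along with the C5-C4 distance at the transition state?

In this pair the lower barrier in electronic energy above the separated molecules at ωB97M-V/def2-TZVP//B3LYP-D3(BJ)/def2-SVP in the gas phase goes with the longer C5-C4 distance at the transition state.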